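Let us put the step on the board the way the forecaster first met it: `COC(=O)C[N+:7](=[CH2:3])[O-:4].FC(F)(F)[CH:6]=[CH2:5]>>COC(=O)C[N:7]1[CH2:3][C@H:6](C(F)(F)F)[CH2:5][O:4]1`. The step drawn here, read from left to right, is a 1,3-dipolar cycloaddition of a nitrone to an alkene. Partner A is `[CH2:3]=[N+:7]([O-:4])CC(=O)OC`, which bears C3, O4 and N7, and partner B is `[CH2:5]=[CH:6]C(F)(F)F`, which bears C5 and C6.

Before anyone reaches for a number, we read the drawing. C3 and O4 are the two ends of the dipole, with N7 between them. The ester arm hangs on N7 through a methylene group, and the trifluoromethyl group stands on C6. Two bonds form, C3-C6 and O4-C5, and a ring of five atoms closes. C3-N7 drops to a single bond, and so does C6-C5.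

The forecaster thought first of that ester arm. It reasoned that the arm was not conjugated with the dipole, and that the dipole would stay fairly unperturbed and moderately nucleophilic at C3, though that site is probably mistaken, since the nucleophilic end of a nitrone is the oxygen. The forecaster expected the trifluoromethyl group to polarise the alkene. It reasoned that C6 would best accept attack, and that C5 would be the more electron-rich end, but this is probably the wrong way round, since a trifluoromethyl group usually makes the far carbon, here C5, the electrophilic end. It expected C3-C6 to be the more advanced of the two forming bonds, while O4-C5 would lag. It argued that the trifluoromethyl group on C6 would keep C3-C6 somewhat longer than with a hydrocarbon alkene. A longer distance still was expected for O4-C5.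

The forecaster reasoned that the trifluoromethyl group would lower the barrier relative to an unactivated alkene. It also argued that this inductive activation would be weaker than conjugative activation. It guessed a figure for the climb on that balance. The forecaster concluded that both bonds would still be long at the saddle point, and that the transition state would be early.

Now we turn to the calculation, and we begin with the geometry of the saddle point. The carbon end of the dipole comes first on the board: the optimised structure has C3-C6 measuring 2.24 Å at the transition state. The forecast of 2.20 Å for C3-C6 is 0.04 Å shorter than the calculated value and counts as a hit. We move across to the oxygen end, where the calculation has O4-C5 measuring 2.08 Å. The forecast of 2.40 Å for O4-C5 is 0.32 Å longer than the calculated value. The guess that O4-C5 would lag at a longer distance than C3-C6 does not hold. For scale, we write beside them C3-C6 measuring 1.55 Å at the product end of the path and O4-C5 measuring 1.43 Å.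

How high is the pass? Here the level is ωB97M-V/def2-TZVP//B3LYP-D3(BJ)/def2-SVP in the gas phase, energies are told in electronic energy and a barrier is measured from the complex of the two partners, save where something else is named. As a reference point we note a 2.5 kcal/mol barrier at B3LYP-D3(BJ)/def2-SVP in the gas phase, in electronic energy, above the separated molecules. The number we came for is a 12.1 kcal/mol barrier at ωB97M-V/def2-TZVP//B3LYP-D3(BJ)/def2-SVP in the gas phase, in electronic energy, above the complex of the two partners. The blind forecast of 14.0 kcal/mol for the barrier in electronic energy above the complex of the two partners at ωB97M-V/def2-TZVP//B3LYP-D3(BJ)/def2-SVP in the gas phase lies 1.9 kcal/mol over the calculated value and counts as a hit.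

What does each partner pay to reach that geometry? The electronic distortion energy of partner A at B3LYP-D3(BJ)/def2-SVP in the gas phase, 12.6 kcal/mol, is larger than that of partner B, 8.6 kcal/mol. Against those costs we set an electronic interaction energy of -18.6 kcal/mol between the two distorted partners at the transition state at B3LYP-D3(BJ)/def2-SVP in the gas phase. Over the whole step the calculation has a reaction energy of -34.4 kcal/mol at ωB97M-V/def2-TZVP//B3LYP-D3(BJ)/def2-SVP in the gas phase, in electronic energy, between the minima at the two ends of the path. The path runs in one stage.

Now we look at the electrons. Bond orders are Wiberg bond orders in the IAO basis and charges are IAO charges, at B3LYP-D3(BJ)/def2-SVP. Partner A has given up 0.07 e of charge at the transition state, and partner B has taken up 0.07 e of charge at the transition state.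

That leaves the look of the saddle point, so we ask how far the bonds have come. The two new bonds show C3-C6 with a bond order of 0.34 at the transition state and O4-C5 with a bond order of 0.37. The bonds of the two partners stand at C3-N7 with a bond order of 1.40, C6-C5 with a bond order of 1.52 and N7-O4 with a bond order of 1.21. On average the two forming bonds stand at 36% of their change in bond order. The blind forecast that the transition state would be early holds: the saddle point is early.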